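Notes to self on what a quoted barrier stands for, using one cycloaddition. The diene is `Cl[C:1]([CH:3]=[CH2:5])=[CH2:9]`: chlorine sits on C1, an inner carbon, and the two methylene ends are C5 and C9. The partner is `O=C1OCC[C:8]1=[CH2:4]`: C4 is a bare methylene end, while C8 belongs to a five-membered lactone ring and sits next to the carbonyl carbon. The product `O=C1OCC[C@@:8]12[CH2:5][CH:3]=[C:1](Cl)[CH2:9][CH2:4]2` is a spiro compound with C8 shared by both rings.

Reading the drawn structures: C5-C8 forms and C9-C4 forms. C5-C3, C1-C9 and C8-C4 each drop to a single bond, and C3-C1 rises to a double bond. At the saddle point the reacting atoms form a ring of six atoms, and the shape is exo.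

How high is the saddle point, and how does the answer depend on what is counted? The convention comes before any number: unless something else is named, an energy here is an electronic energy at ωB97M-V/def2-TZVP on geometries from B3LYP-D3(BJ)/def2-SVP in the gas phase, and a barrier is counted from the separated molecules. Under that convention the calculation gives a barrier in electronic energy above the separated molecules at ωB97M-V/def2-TZVP//B3LYP-D3(BJ)/def2-SVP in the gas phase that comes to 17.0 kcal/mol.

Now the kinds of energy, one after another. Zero-point energy is the vibrational energy that a molecule keeps even in its lowest vibrational state. On that point, going from electronic energy to electronic energy with zero-point energy at B3LYP-D3(BJ)/def2-SVP in the gas phase raises the barrier, counted from the separated molecules, by 1.7 kcal/mol. Applied to the reference energy, this leaves a barrier in electronic energy with zero-point energy above the separated molecules at ωB97M-V/def2-TZVP//B3LYP-D3(BJ)/def2-SVP in the gas phase that comes to 18.7 kcal/mol. The next kind is a barrier in enthalpy above the separated molecules at ωB97M-V/def2-TZVP//B3LYP-D3(BJ)/def2-SVP in the gas phase that comes to 18.0 kcal/mol. Then comes free energy, where going from electronic energy to free energy (harmonic, 1 atm) at B3LYP-D3(BJ)/def2-SVP in the gas phase raises the barrier, counted from the separated molecules, by 14.9 kcal/mol. The resulting number to remember is a barrier in free energy (harmonic, 1 atm) above the separated molecules at ωB97M-V/def2-TZVP//B3LYP-D3(BJ)/def2-SVP in the gas phase that comes to 31.9 kcal/mol. What does the treatment of the low modes do? With it the saddle point has a barrier in free energy (low modes after Grimme, 1 atm) above the separated molecules at ωB97M-V/def2-TZVP//B3LYP-D3(BJ)/def2-SVP in the gas phase that comes to 32.5 kcal/mol. What does the standard state do? With harmonic modes the answer is a barrier in free energy (harmonic, 1 M) above the separated molecules at ωB97M-V/def2-TZVP//B3LYP-D3(BJ)/def2-SVP in the gas phase that comes to 30.0 kcal/mol.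

Next the level of theory, with the geometries kept fixed. Side by side, the barrier in electronic energy above the separated molecules in the gas phase, always with the saddle point and the minima on both sides as optimised at B3LYP-D3(BJ)/def2-SVP, comes to 10.0 kcal/mol at B3LYP-D3(BJ)/def2-SVP, 19.5 kcal/mol at B3LYP/6-31G(d), 14.0 kcal/mol at M06-2X/6-311+G(d,p), 10.5 kcal/mol at PBE0-D3(BJ)/def2-TZVP and 17.0 kcal/mol at ωB97M-V/def2-TZVP. Against the geometry's own level, in electronic energy in the gas phase, the change from B3LYP-D3(BJ)/def2-SVP to B3LYP/6-31G(d)//B3LYP-D3(BJ)/def2-SVP raises the barrier, counted from the separated molecules, by 9.5 kcal/mol. Also, in electronic energy in the gas phase, the change from B3LYP-D3(BJ)/def2-SVP to M06-2X/6-311+G(d,p)//B3LYP-D3(BJ)/def2-SVP raises the barrier, counted from the separated molecules, by 4.0 kcal/mol. Finally, in electronic energy in the gas phase, the change from B3LYP-D3(BJ)/def2-SVP to PBE0-D3(BJ)/def2-TZVP//B3LYP-D3(BJ)/def2-SVP moves the barrier, counted from the separated molecules, by 0.5 kcal/mol, which counts as about the same.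

Whenever I quote a barrier for this step, I have to name all the settings with it. The version with both corrections in place is a barrier in free energy (low modes after Grimme, 1 M) above the separated molecules at ωB97M-V/def2-TZVP//B3LYP-D3(BJ)/def2-SVP in the gas phase that comes to 30.6 kcal/mol.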